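`FC(F)(F)c1cs[c:6]([N:7]=[N+:1]=[N-:9])[n:2]1>>FC(F)(F)c1cs[c:6]2[n:7][n:1][n:9][n:2]12`

`COC(=O)c1cs[c:6]([N:7]=[N+:1]=[N-:9])[n:2]1>>COC(=O)c1cs[c:6]2[n:7][n:1][n:9][n:2]12`

Each of the two reactions drawn here, read from left to right, is an azide-tetrazole ring closure.

The trifluoromethyl member and the methoxycarbonyl member share one reacting core: a five-membered thiazole ring that bears an azide chain. In that ring, the carbon C6 stands between the sulfur atom and the ring nitrogen N2. C6 carries the chain, which runs N7, N1, N9: N7 is bonded to C6, N1 is the formally positive middle nitrogen, and N9 is the formally negative terminal nitrogen. In each reaction one new bond forms, N2-N9, and no bond breaks. As drawn, C6-N2 and N7-N1 drop to single bonds and C6-N7 rises to a double bond. The two members differ in one group, which stands on the ring carbon bonded directly to N2: a trifluoromethyl group in the trifluoromethyl member, and a methyl ester joined through its carbonyl carbon in the methoxycarbonyl member. This group sits next to the reacting atom N2, and its own ring carbon neither gains nor loses a bond. Each product is a fused bicycle of two five-membered rings. The new tetrazole ring holds C6, N7, N1, N9 and N2, and it shares C6-N2 with the thiazole ring.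

Gaps of 1.0 kcal/mol or less are left uncalled; no structure is optimised anew for the other kind of energy: geometries and harmonic frequencies are those of B3LYP-D3(BJ)/def2-SVP; the barriers are told at B3LYP-D3(BJ)/def2-SVP, in the gas phase, all of them; for either member a barrier is the height above the reactant at its lowest located minimum; 298.15 K and 1 atm, ideal gas, are the conditions of the free energies.

In electronic energy the barrier is 26.4 kcal/mol for the trifluoromethyl member and 24.8 kcal/mol for the methoxycarbonyl member; the methoxycarbonyl member's is the lower by 1.6 kcal/mol.

The trifluoromethyl member comes to a barrier of 26.8 kcal/mol in free energy, the methoxycarbonyl member to one of 25.3 kcal/mol: the methoxycarbonyl member has the lower one, by 1.5 kcal/mol.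

The barriers move by +0.4 kcal/mol for the trifluoromethyl member and by +0.5 kcal/mol for the methoxycarbonyl member between electronic energy and free energy; the gap between the two, counted as the methoxycarbonyl member's barrier less the trifluoromethyl member's, changes from -1.6 kcal/mol to -1.5 kcal/mol, by 0.1 kcal/mol.

Among 424 counted pairs that 368 reactions of the class form, 0.3 kcal/mol is the median size of a barrier's move and 0.1 kcal/mol that of a gap's; eight of ten gaps move by 0.3 kcal/mol or less; of the 82 pairs whose gap is called in electronic energy, the order is kept in free energy by 79, turned round by none and too close to call for 3; this pair is among those counted.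

As for a further pair of this class, the gap in electronic energy stands for the gap in free energy, give or take 0.3 kcal/mol in eight cases of ten; against a gap's 0.1 kcal/mol, a barrier's own median move is 0.3 kcal/mol: twice as much or more; the 0.3 kcal/mol comes from the spread of the gaps' moves and holds nothing of the error of the harmonic treatment.

Here the gap moves by 0.1 kcal/mol and so lies within the 0.3 kcal/mol that eight of ten keep; the pair's order holds: the methoxycarbonyl member has the lower barrier in electronic energy and in free energy.

How often such an estimate holds was counted on some computed cases of the class; for further cases it may hold less often.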